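`CC[C@@:1]1(CC(=O)OC)[CH2:5][C:3](=O)[O:4]1`

The bonds C5-C3, C1-O4, C5-C1 and O4-C3 are the ones at stake in `CC[C@@:1]1(CC(=O)OC)[CH2:5][C:3](=O)[O:4]1>>CC[C:1](CC(=O)OC)=[CH2:5].O=[C:3]=[O:4]`. As drawn, from left to right, this step is a loss of carbon dioxide from a beta-lactone ([2+2] cycloreversion to an alkene). The left side is a single molecule, a beta-lactone whose ring holds four atoms, three carbons and one oxygen. Its ring atoms run C1, C5, C3, O4 and back to C1. C3 is the lactone's carbonyl carbon, with a doubly bonded oxygen outside the ring and O4 as its singly bonded ring oxygen. C5 is a methylene carbon bearing two hydrogens. C1 is the stereocentre; beyond its two ring bonds it carries an ethyl group and a methylene group attached to the carbonyl carbon of a methyl ester. The right side holds two separate molecules. C5-C3 breaks, and C1-O4 breaks. C5-C1, drawn single on the left, rises to a double bond, which makes the first product an alkene that also bears the methyl ester. In this alkene C5 is the methylene end, and C1 has three neighbours in place of four and is a stereocentre no longer. O4-C3 also rises to a double bond, and C3 with its two doubly bonded oxygens is the second product, carbon dioxide.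
The comparison is of electronic energies in the gas phase; a reaction energy is the difference between the separate, relaxed molecules of the two sides; one set of geometries, optimised at B3LYP-D3(BJ)/def2-SVP, serves both levels. From B3LYP-D3(BJ)/def2-SVP to ωB97M-V/def2-TZVP this step's reaction energy goes from -5.1 kcal/mol to -4.1 kcal/mol; that is a shift of +1.0 kcal/mol. In this class, with 172 steps counted, shifts run from +0.3 kcal/mol to +1.7 kcal/mol in eight cases of ten, with a median of +1.2 kcal/mol; this step, one of those counted, lies inside that span. For a further step in this class, the reaction energy at ωB97M-V/def2-TZVP is estimated as the one at B3LYP-D3(BJ)/def2-SVP plus 1.2 kcal/mol, with a margin of 0.9 kcal/mol, that span's farthest reach from its median; what the margin covers is the shift's spread among the counted steps, not the error of either level. On this step: -5.1 kcal/mol plus 1.2 kcal/mol gives -3.9 kcal/mol; the calculation at ωB97M-V/def2-TZVP has -4.1 kcal/mol; 0.2 kcal/mol apart, inside the margin.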